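The 4-pyridyl member: `c1cc([C@@H:3]([O:5][CH:7]=[CH2:2])[CH:9]=[CH2:6])ccn1>>c1cc(/[CH:3]=[CH:9]/[CH2:6][CH2:2][CH:7]=[O:5])ccn1`

The 3-furyl member: `c1cc([C@H:3]([O:5][CH:7]=[CH2:2])[CH:9]=[CH2:6])co1>>c1cc(/[CH:3]=[CH:9]/[CH2:6][CH2:2][CH:7]=[O:5])co1`

As drawn, from left to right, either reaction is a Claisen-type [3,3]-sigmatropic rearrangement of an allyl vinyl or allyl aryl ether, sulfide or amine.

One change separates the two structures: the ring on C3 is a 4-pyridyl group in the 4-pyridyl member and a 3-furyl group in the 3-furyl member. Everything else in the drawings is the same, except that the two reactants are drawn with opposite handedness at C3, which does not affect the barriers. The 4-pyridyl ring has six atoms, one of them nitrogen, and joins C3 through the carbon opposite that nitrogen. The 3-furyl ring has five atoms, one of them oxygen, and joins C3 through a carbon one atom removed from that oxygen. Besides this ring, C3 carries one hydrogen, O5 and the vinyl carbon C9, which is double-bonded to the end carbon C6. O5 also bears a vinyl unit of its own, C7 double-bonded to C2. In both members, C2-C6 forms and O5-C3 breaks. C7-O5 rises to a double bond, as does C3-C9, while C2-C7 and C9-C6 each drop to a single bond. The reacting atoms form a ring of six: C2, C7, O5, C3, C9, C6. Note for later: the changed group sits directly on a reacting atom, C3. Each product is an open-chain aldehyde: O5 double-bonded to C7, then the methylene carbons C2 and C6, then C9 double-bonded to C3, drawn trans, with the ring on C3.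

The numbers compared are electronic energies in the gas phase; no structure is optimised anew for either level: the geometries are those of B3LYP-D3(BJ)/def2-SVP; gaps of 1.0 kcal/mol or less are left uncalled; either member's barrier starts from the reactant at its lowest located minimum.

The barriers at M06-2X/def2-TZVP are 31.8 kcal/mol for the 4-pyridyl member and 30.3 kcal/mol for the 3-furyl member: the 3-furyl member has the lower barrier, by 1.5 kcal/mol.

The 4-pyridyl member's barrier stands at 30.8 kcal/mol and the 3-furyl member's at 29.4 kcal/mol at ωB97M-V/def2-TZVP: the 3-furyl member has the lower barrier, by 1.4 kcal/mol.

With the change of level the 4-pyridyl member's barrier moves by -1.0 kcal/mol and the 3-furyl member's by -0.9 kcal/mol; the gap between the two, counted as the 3-furyl member's barrier less the 4-pyridyl member's, changes from -1.5 kcal/mol to -1.4 kcal/mol, by 0.1 kcal/mol.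

Across 1,459 counted pairs of 1,490 reactions in this class, by size, the median move is 1.2 kcal/mol for a barrier and 0.2 kcal/mol for a gap, and eight gaps of ten move by 0.4 kcal/mol or less; where the gap is called at M06-2X/def2-TZVP, in 820 pairs, the order holds at ωB97M-V/def2-TZVP in 753, turns in none and is too close to call in 67; this pair is among those counted.

As for a further pair of this class, the gap at M06-2X/def2-TZVP carries over to ωB97M-V/def2-TZVP as it is, within 0.4 kcal/mol in eight cases of ten; the barriers themselves move at least twice as far: 1.2 kcal/mol in the median against 0.2 kcal/mol; how true either level is lies outside these numbers.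

For this pair the gap's move is 0.1 kcal/mol: within the 0.4 kcal/mol that covers eight cases of ten; and the order stands: the lower barrier is the 3-furyl member's at M06-2X/def2-TZVP and at ωB97M-V/def2-TZVP.

How often such an estimate holds was counted on some computed cases of the class; for further cases it may hold less often.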